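Let us put the two structures side by side, `[H]/[N:5]=[C:1](/[CH:7]=[C:2](N)N)[C:9](C)=O` on the left and `C[C:9](=O)[C:2](N)(N)[CH:7]=[C:1]=[NH:5]` on the right, and begin where the forecaster began. The forecaster pictured an acetyl group that would wander from one end of a three-carbon chain to the other. We can read the skeleton of that off the board ourselves. The acyl carbon C9 sits on the imine carbon C1. C7 is the carbon in the middle. C2 is the terminal carbon that bears the two amino groups. The bond C9-C1 breaks, and the bond C9-C2 forms. In the labelled drawing, `[H]/[N:5]=[C:1](\[C:9](C)=O)[CH:7]=[C:2](N)N>>C[C:9](=O)[C:2](N)(N)[CH:7]=[C:1]=[NH:5]`, the atom C2 ends with four single bonds, and C1 ends in the middle of a cumulated chain that runs from C7 to N5.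

Now the reasoning that came with that thought. The forecaster reasoned that C9 would have to pass over C7 while it clung to both ends at once. It reasoned that a migrating carbon could not bond well to both termini, so the crossing should be costly. The forecaster thought that the product would give up the conjugated chain of the reactant, and it expected the step to run uphill in energy. From there the forecaster inferred that the transition state should look like the product side. It expected the new bond to C2 to be the shorter of the two, with the bond to C1 stretched further. Both contacts, the forecaster thought, would still stand beyond the length of an ordinary single bond.

Let us walk through the geometry, starting from the two ends of the path. Before anything moves, the optimised structure has a C9-C1 distance of 1.52 Å at the reactant end of the path. When all is done, we find a C9-C2 distance of 1.56 Å at the product end of the path. Those are our reference lengths for the two bonds to C9. At the saddle point, four of the five labelled atoms make up a ring, namely C9, C1, C7 and C2, and N5 stands outside it. In that ring the forming contact shows a C9-C2 distance of 1.89 Å at the transition state. On this contact, the forecast of 2.05 Å for C9-C2 was 0.16 Å too long. We turn to the other side of the ring, where the calculation finds a C9-C1 distance of 1.89 Å. The forecast of 2.25 Å for C9-C1 was 0.36 Å too long.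

How does the motion over the top look? The saddle point has a single imaginary frequency of 1090i cm-1. Within that mode, of the stretching of the two forming and breaking bonds in the imaginary mode, C9-C2 makes up 48%.

Next we ask how high the crossing lies, and for that we need a convention. Here it is: unless something else is named, an energy here is an electronic energy at M06-2X/def2-TZVP on geometries from B3LYP-D3(BJ)/def2-SVP in the gas phase, and a barrier is counted from the minimum at the reactant end of the path. Between its two ends the step has a 19.1 kcal/mol reaction energy in electronic energy between the minima at the two ends of the path at M06-2X/def2-TZVP//B3LYP-D3(BJ)/def2-SVP in the gas phase. For the climb itself, we write on the board a barrier of 84.7 kcal/mol in electronic energy above the minimum at the reactant end of the path at M06-2X/def2-TZVP//B3LYP-D3(BJ)/def2-SVP in the gas phase. As for the height, the blind forecast of 40.0 kcal/mol for the barrier in electronic energy above the minimum at the reactant end of the path at M06-2X/def2-TZVP//B3LYP-D3(BJ)/def2-SVP in the gas phase was 44.7 kcal/mol too low.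

What remains is the place of the saddle point along the way, and lengths alone are a blunt tool for that question. We go to bond orders, with one note on them: the bond orders are of Wiberg's kind, in the IAO basis and the charges are IAO charges, at B3LYP-D3(BJ)/def2-SVP. The ring at the top has C9-C2 with a bond order of 0.49 at the transition state and C9-C1 with a bond order of 0.47. The chain under the migrating carbon has C1-C7 with a bond order of 1.24 and C2-C7 with a bond order of 1.11. Set against the two ends of the path, on average the two forming and breaking bonds stand at 53% of their change in bond order. Regarding the position, the blind forecast that the transition state would be late does not hold: the transition state is central.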